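In `C/[N:9]=[CH:5]/[O:6][c:1]1ccccc1C#N>>C[N:9]([CH:5]=[O:6])[c:1]1ccccc1C#N` the left-hand structure carries a methyl group on N9 and one hydrogen on C5, while O6 links C5 to the ring carbon C1, and the ring carbon next to C1 bears the cyano group. On the right-hand side N9 bears the methyl group, the ring and C5, and C5 keeps its hydrogen and its link to O6. The step drawn here, read from left to right, is a Chapman rearrangement. C1-N9 forms and C1-O6 breaks, and the ring thereby passes from O6 to N9. Within the chain that stays, O6-C5 rises to a double bond and C5-N9 drops to a single bond.

From these structures one would expect the lone pair on N9 to attack C1 at the ring, with C1 becoming tetrahedral. The forecaster reasoned that C1-O6 would then depart as O6 took on carbonyl character toward C5. It reasoned that the nitrogen-carbon bond would form ahead of the carbon-oxygen cleavage, and that the latter would lengthen decisively only beyond the transition state. The forecaster concluded that the motion would run in two stages through one saddle. The forecaster judged that the transition state should be central, with the driving force pulling toward the reactant side and the ring of N9, C5, O6 and C1 resisting. The forecaster thought that this ring and the tetrahedral C1 should make the step costly. The cyano group next to C1 was expected to lower the barrier by taking up negative charge from the ring.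

Now the path. Unless something else is named, an energy here is an electronic energy at B3LYP-D3(BJ)/def2-SVP in the gas phase and a barrier is counted from the minimum at the reactant end of the path. The bond orders are of Wiberg's kind, in the IAO basis. The atoms to look at are N9 and O6 around C1, and for them the point at 2% of the stretch of the path in which the bonds change has an electronic energy at B3LYP-D3(BJ)/def2-SVP in the gas phase of 20.4 kcal/mol above the minimum at the reactant end of the path, with 2.24 Å for C1-N9 (bond order 0.06), 1.41 Å for C1-O6 (0.95).

Where does the transition state lie? The transition state is reached at 46% of the stretch of the path in which the bonds change. The blind forecast that the transition state would be central holds: at the transition state the two forming and breaking bonds stand, on average, at 45% of their change in bond order; under 40% counts as early and over 60% as late, so it is central; the per cent of the stretch measures something else, the place on the way.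

Do C1-N9 and C1-O6 change together or one after the other? C1-N9 has made half of its change by 44% of the stretch of the path in which the bonds change, and C1-O6 has made half of its change by 53% of that stretch. The blind forecast that C1-N9 would change before C1-O6 along the path has the numbers leaning in its favour: they put C1-N9 ahead, though not by enough on every measure for a firm call. On the shape of the path, the forecast that the path would run in two stages does not hold: the path runs in one stage.

How high is the saddle? The calculation arrives at a 40.5 kcal/mol barrier at ωB97M-V/def2-TZVP//B3LYP-D3(BJ)/def2-SVP in the gas phase, in electronic energy, above the minimum at the reactant end of the path. Next to it stands a 40.1 kcal/mol barrier at B3LYP-D3(BJ)/def2-SVP in the gas phase, in electronic energy, above the minimum at the reactant end of the path. The blind forecast of 33.0 kcal/mol for the barrier in electronic energy above the minimum at the reactant end of the path at B3LYP-D3(BJ)/def2-SVP in the gas phase lies 7.1 kcal/mol under the calculated value.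

Beyond the saddle, for N9 and O6, the point at 99% of the stretch of the path in which the bonds change has an electronic energy at B3LYP-D3(BJ)/def2-SVP in the gas phase of 1.2 kcal/mol above the minimum at the reactant end of the path, with 1.47 Å for C1-N9 (bond order 0.96), 2.24 Å for C1-O6 (0.04). From the point at 99% of that stretch the energy has 19.9 kcal/mol yet to fall to the minimum at the product end of the path. The whole step has a -18.7 kcal/mol reaction energy at B3LYP-D3(BJ)/def2-SVP in the gas phase, in electronic energy, between the minima at the two ends of the path.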